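Look first at what is attached where. `Cn1cc[n:1]c1` is a five-membered ring with two nitrogens. N1 is the ring nitrogen that bears no group, and the methyl group sits on the other one. In `C=CC[CH2:4][Cl:7]` the chlorine Cl7 sits on C4, a methylene carbon at one end of a four-carbon chain. The other end of that chain is a vinyl group. Mixing the two gives this step: `Cn1cc[n:1]c1.C=CC[CH2:4][Cl:7]>>C=CC[CH2:4][n+:1]1ccn(C)c1.[Cl-:7]`. The step drawn here, read from left to right, is a Menshutkin-type alkylation of an azine or azole at nitrogen by an alkyl halide. One bond forms, N1-C4, and one breaks, C4-Cl7. The left side is neutral, and the right side is a ring cation with the positive charge drawn on N1, plus a chloride ion.

From the structures alone, a forecaster worked out what to expect. It thought the ring made N1 a good nucleophile. The forecaster reasoned that the vinyl group was too remote to conjugate with C4, so it expected the chain to act as a plain alkyl chain. The forecaster argued that chloride was a weaker leaving group than bromide or iodide, and that C4 was unactivated. It expected a barrier typical for a primary alkyl chloride on an azole nitrogen. The step should have a single transition state and no intermediate, so it should run in one stage. The forecaster pictured a late transition state, past the midpoint. It reasoned that the charge-separated products and the strength of the bond to chlorine should place it there. The forecaster concluded that C4-Cl7 would change before N1-C4.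

Now the calculation. The level is B3LYP-D3(BJ)/ma-def2-SVP (with p functions on hydrogen) in a conductor-like polarizable continuum model of acetonitrile, the energies are given in electronic energy and a barrier is counted from the complex of the two partners, unless something else is named; the geometries were optimised in that medium too. By bond order is meant the Wiberg bond order in the IAO basis, by charge the IAO charge.

Where does the transition state lie? The transition state is reached at 39% of the stretch of the path in which the bonds change. The atoms to look at there are N1, C4 and Cl7: once 39% of the stretch of the path in which the bonds change lies behind, the electronic energy at B3LYP-D3(BJ)/ma-def2-SVP (with p functions on hydrogen) in a conductor-like polarizable continuum model of acetonitrile has come to 17.6 kcal/mol above the complex of the two partners; N1-C4 measures 2.25 Å (bond order 0.28), C4-Cl7 measures 2.33 Å (0.48). On the position of this point, the blind forecast that the transition state would be late does not hold: early or late is judged here by the bond orders: on average the two forming and breaking bonds have come 39% of their way at the transition state (early under 40%, late over 60%), which makes it early; the place on the way, in per cent of the stretch, is a second measure.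

Do the bonds change together or one after the other? The blind forecast that C4-Cl7 would change before N1-C4 along the path has the numbers leaning in its favour: they put C4-Cl7 ahead, though not by enough on every measure for a firm call.

Over the whole profile, the forecast that the path would run in one stage holds: the path has a single stage.

How high is the climb? The calculation gives a 23.4 kcal/mol barrier at ωB97M-V/def2-TZVP//B3LYP-D3(BJ)/ma-def2-SVP (with p functions on hydrogen) in a conductor-like polarizable continuum model of acetonitrile, in electronic energy, above the complex of the two partners. Along the path itself the figure is a 17.6 kcal/mol barrier at B3LYP-D3(BJ)/ma-def2-SVP (with p functions on hydrogen) in a conductor-like polarizable continuum model of acetonitrile, in electronic energy, above the complex of the two partners. The blind forecast of 23.0 kcal/mol for the barrier in electronic energy above the complex of the two partners at B3LYP-D3(BJ)/ma-def2-SVP (with p functions on hydrogen) in a conductor-like polarizable continuum model of acetonitrile lies 5.4 kcal/mol over the calculated value.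

Next, take N1-C4 and C4-Cl7 again: once 77% of the stretch of the path in which the bonds change lies behind, the electronic energy at B3LYP-D3(BJ)/ma-def2-SVP (with p functions on hydrogen) in a conductor-like polarizable continuum model of acetonitrile has come to 2.6 kcal/mol above the complex of the two partners; N1-C4 measures 1.83 Å (bond order 0.72), C4-Cl7 measures 2.75 Å (0.08). The point at 77% of that stretch is not the path's end: its energy stands 30.6 kcal/mol above the minimum at the product end of the path. The step comes out at a -28.0 kcal/mol reaction energy at B3LYP-D3(BJ)/ma-def2-SVP (with p functions on hydrogen) in a conductor-like polarizable continuum model of acetonitrile, in electronic energy, between the minima at the two ends of the path. On the same geometries the more reliable ωB97M-V/def2-TZVP gives this step a reaction energy of -20.7 kcal/mol.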